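Look at the two structures with me and forget that any computer exists. The forecaster thought of a three-atom dipole meeting a carbonyl group and closing a ring. You can read the same frame off the drawing: `[O:3]=[CH2:2].CO/[C:7](C)=[O+:8]/[O-:5]>>CO[C@:7]1(C)[O:3][CH2:2][O:5][O:8]1`. The product is a five-membered ring, C7-O3 forms, O5-C2 forms, and no bond of the drawing is broken outright. For the names we will use, partner A is `[CH2:2]=[O:3]`, which bears C2 and O3, and partner B is `CO/[C:7](C)=[O+:8]/[O-:5]`, which bears O5, C7 and O8.

Which contact did the forecaster look at next? The forecaster reasoned that O5 carries the formal negative charge and should act as the nucleophilic end of the dipole. The forecaster pictured C2 as an unsubstituted and strongly electrophilic carbonyl carbon. From that pairing it expected the contact between O5 and C2 to be the tighter of the two at the saddle point. The other contact was expected to stay wider. The forecaster argued that the lone pair of the methoxy group feeds into C7 and should dull its electrophilicity. It thought that the methyl group on C7 would get in the way as well. As for the place of the saddle point on the path, the forecaster expected it well before the midpoint of the change.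

And the height of the barrier? The forecaster reasoned that a high-lying dipole making bonds while breaking none should meet almost no electronic barrier. The forecaster argued that the methoxy and methyl groups would stabilise the dipole and should add something to that climb. It expected a further cost in free energy from bringing two free molecules into one assembly. That was the road to its figure for the barrier.

Now turn to the calculation, and start with the geometry. How wide is the gap at the dipole carbon? The optimised saddle point has a C7-O3 distance of 2.38 Å at the transition state. The forecast of 2.45 Å for C7-O3 was 0.07 Å too long, which counts as a hit. Next comes the contact at the terminal oxygen, where the same structure shows an O5-C2 distance of 2.06 Å. On that second distance, the forecast of 2.00 Å for O5-C2 was 0.06 Å too short, which counts as a hit. For scale, the finished ring has a C7-O3 distance of 1.42 Å at the product end of the path and an O5-C2 distance of 1.41 Å.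

Distances are one measure, and electrons are another. A word on definitions: bond orders are Wiberg bond orders in the IAO basis and charges are IAO charges, at B3LYP-D3(BJ)/def2-SVP. In these terms the saddle point shows C7-O3 with a bond order of 0.09 at the transition state and O5-C2 with a bond order of 0.32. How far along the whole change is that? The two forming bonds have made 9% of their change in bond order on average. Where on the path does that put the saddle point? The blind forecast that the transition state would be early holds: the transition state is early.

Does charge move between the two molecules on the way? It does, and the amount is given directly: partner A has taken up 0.18 e of charge at the transition state.

Only now do we need energies, and you must know the convention: what follows is free energy (low modes after Grimme, 1 atm) at ωB97M-V/def2-TZVP on geometries from B3LYP-D3(BJ)/def2-SVP in the gas phase wherever nothing else is named, with each barrier counted from the separated molecules. Begin with the ledger of bending and binding. The 3.4 kcal/mol of electronic energy to distort partner A, the 5.7 kcal/mol of electronic energy to distort partner B and the electronic interaction energy of -24.9 kcal/mol between them add up to the barrier of -15.8 kcal/mol in electronic energy above the separated molecules at B3LYP-D3(BJ)/def2-SVP in the gas phase. You see what kind of energy that ledger is kept in, and the question put to the forecaster was about free energy. The end of the path comes out as a reaction energy of -32.7 kcal/mol in free energy (low modes after Grimme, 1 atm) between the separate, relaxed molecules of the two sides at ωB97M-V/def2-TZVP//B3LYP-D3(BJ)/def2-SVP in the gas phase. What, then, is the climb to the saddle point? The computed answer is a barrier in free energy (low modes after Grimme, 1 atm) above the separated molecules at ωB97M-V/def2-TZVP//B3LYP-D3(BJ)/def2-SVP in the gas phase that comes to 2.5 kcal/mol. The blind forecast of 12.0 kcal/mol for the barrier in free energy (low modes after Grimme, 1 atm) above the separated molecules at ωB97M-V/def2-TZVP//B3LYP-D3(BJ)/def2-SVP in the gas phase was 9.5 kcal/mol too high.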